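How do I read this reaction from its drawing, and what should I keep in mind about its barrier?

The groups on the reacting atoms stand in the drawing itself: `CC(=O)[C:9]#[N+:3][O-:1].CC(C)N(C)[C:7]#[N:5]>>CC(=O)[c:9]1[n:3][o:1][c:7](N(C)C(C)C)[n:5]1`.

The step drawn here, read from left to right, is a 1,3-dipolar cycloaddition of a nitrile oxide to a nitrile.

Take the nitrile oxide on the left, `CC(=O)[C:9]#[N+:3][O-:1]`, atom by atom. Its reacting atoms run in a chain: C9, N3, O1. C9 is joined to N3 by a triple bond, N3 carries a formal positive charge, and O1, bonded to N3 alone, carries a formal negative charge. The one group on this chain is an acetyl group, and its carbonyl carbon is bonded to C9.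

The other molecule, the nitrile `CC(C)N(C)[C:7]#[N:5]`, has two reacting atoms, C7 and N5, joined by a triple bond. N5 is the bare end of the molecule and bears no further group. C7 bears an amino nitrogen, and that nitrogen carries one methyl group and one isopropyl group. This molecule has no formal charge on any atom.

Now set the two molecules against each other, end to end. C9 pairs with N5, and the new bond C9-N5 forms. O1 pairs with C7, and the new bond O1-C7 forms. No bond breaks outright. Write the new ring with alternating bonds, and the triple bond C9-N3 drops to a double bond. In the same drawing, the triple bond N5-C7 drops to a double bond.

What is new in the product, `CC(=O)[c:9]1[n:3][o:1][c:7](N(C)C(C)C)[n:5]1`, is a ring through C9, N3, O1, C7 and N5, with the formal charges gone, the acetyl group on C9 and the amino group on C7.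

B3LYP-D3(BJ)/def2-SVP for energies, geometries and harmonic frequencies alike, ideal gases at 298.15 K and 1 atm each; in this class two molecules meet at the saddle point, and barriers count from the separated molecules. The Gibbs free energy of activation is the electronic barrier plus the changes in zero-point energy and thermal enthalpy, plus the entropy term, which is minus the temperature times the change in entropy. A correction of +12.9 kcal/mol leads from 5.6 kcal/mol in electronic energy to 18.5 kcal/mol in free energy. The entropy term alone comes to +12.6 kcal/mol: at the saddle point two molecules move as one unit, and free motion has turned into vibration. Four in five of 56 counted reactions of the class show a correction from +11.7 kcal/mol to +13.6 kcal/mol, median +12.7 kcal/mol; here it lies inside that range. A margin of 1.0 kcal/mol around the electronic barrier plus 12.7 kcal/mol took in at least four in five of these reactions: keep it for a further reaction. 5.6 kcal/mol plus 12.7 kcal/mol makes 18.3 kcal/mol; computed: 18.5 kcal/mol; the gap, 0.2 kcal/mol, lies inside the margin.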